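A: How high is the barrier of this step, when one saddle point can be quoted as several different numbers?

B: Begin with what the drawing shows: `C[C:8]([CH:2]=[CH2:6])=[CH2:3].Fc1c(F)c(F)c(C[CH:5]=[O:7])c(F)c1F>>C[C:8]1=[CH:2][CH2:6][C@@H:5](Cc2c(F)c(F)c(F)c(F)c2F)[O:7][CH2:3]1`. In the first molecule, C8 carries a methyl group and is joined to the methylene end C3 and to C2. C2 in turn is joined to the methylene end C6. In the second molecule, the carbonyl carbon C5 carries one hydrogen and a methylene group, and that methylene group carries the pentafluorophenyl ring. The new bonds are C6-C5 and C3-O7, and they close a six-membered ring that contains O7. C2-C8 rises to a double bond, and C6-C2, C8-C3 and C5-O7 each drops to a single bond.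

As drawn, from left to right, this step is a hetero-Diels-Alder reaction of a diene with a heterodienophile.

Before any calculation, what might one say from these structures alone? The forecaster reasoned that the perfluorinated ring would withdraw electrons only inductively across the methylene carbon. It thought the carbonyl should be somewhat more electrophilic than that of a plain aliphatic aldehyde. The forecaster judged that an aldehyde without a catalyst would be a poor partner for a simple diene. It expected a hard climb on that account. For the energy of the whole step, the forecaster reasoned that two pi bonds would be traded for two sigma bonds. It thought the new carbon-oxygen bond would be strong. It thought the lost carbonyl pi bond would be strong as well. The forecaster expected the step to run downhill all the same.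

Now to the calculation, and first to its convention: unless the sentence names something else, read every energy as electronic energy at ωB97M-V/def2-TZVP on geometries from B3LYP-D3(BJ)/def2-SVP in the gas phase and every barrier as measured from the separated molecules. On that footing the saddle point stands at a barrier of 24.6 kcal/mol above the separated molecules, in electronic energy at ωB97M-V/def2-TZVP//B3LYP-D3(BJ)/def2-SVP in the gas phase. The blind forecast of 28.0 kcal/mol for the barrier in electronic energy above the separated molecules at ωB97M-V/def2-TZVP//B3LYP-D3(BJ)/def2-SVP in the gas phase proved 3.4 kcal/mol too high.

The separated molecules are one starting point among others. The two partners also form a complex at the reactant end of the path. From that minimum the same saddle point stands at a barrier of 29.2 kcal/mol above the complex of the two partners, in electronic energy at ωB97M-V/def2-TZVP//B3LYP-D3(BJ)/def2-SVP in the gas phase.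

The two zeros can also be compared at the level that made the geometries. Counted from the complex of the two partners the barrier in electronic energy at B3LYP-D3(BJ)/def2-SVP in the gas phase is 8.1 kcal/mol higher than counted from the separated molecules. The depth of the complex is no sharp number here: in a double-zeta basis close partners borrow each other's basis functions, and that lowers both the complex and the transition state by a few kcal/mol against the separated molecules.

Now hold the structures fixed and change the level alone. One set of structures, the saddle point and the minima on both sides as optimised at B3LYP-D3(BJ)/def2-SVP, gives a barrier in electronic energy above the separated molecules in the gas phase of 16.9 kcal/mol at B3LYP-D3(BJ)/def2-SVP, 16.0 kcal/mol at B3LYP-D3(BJ)/6-31G(d), 23.4 kcal/mol at ωB97X-D/6-311+G(d,p), 25.7 kcal/mol at ωB97X-D/def2-TZVP and 24.6 kcal/mol at ωB97M-V/def2-TZVP. Three of these values can be set against the level of the geometries. First, in electronic energy in the gas phase, the change from B3LYP-D3(BJ)/def2-SVP to B3LYP-D3(BJ)/6-31G(d)//B3LYP-D3(BJ)/def2-SVP moves the barrier, counted from the separated molecules, by 0.9 kcal/mol: the two values count as about the same. Next, in electronic energy in the gas phase, the change from B3LYP-D3(BJ)/def2-SVP to ωB97X-D/6-311+G(d,p)//B3LYP-D3(BJ)/def2-SVP raises the barrier, counted from the separated molecules, by 6.5 kcal/mol. Finally, in electronic energy in the gas phase, the change from B3LYP-D3(BJ)/def2-SVP to ωB97X-D/def2-TZVP//B3LYP-D3(BJ)/def2-SVP raises the barrier, counted from the separated molecules, by 8.8 kcal/mol.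

That leaves the place where the step leads. The step closes with a -21.8 kcal/mol reaction energy between the minima at the two ends of the path, in electronic energy at ωB97M-V/def2-TZVP//B3LYP-D3(BJ)/def2-SVP in the gas phase. Beside it stands a -20.4 kcal/mol reaction energy between the minima at the two ends of the path, in electronic energy at B3LYP-D3(BJ)/def2-SVP in the gas phase. A third figure is a -29.8 kcal/mol reaction energy between the separate, relaxed molecules of the two sides, in electronic energy at ωB97M-V/def2-TZVP//B3LYP-D3(BJ)/def2-SVP in the gas phase. The blind forecast of -22.0 kcal/mol for the reaction energy in electronic energy between the separate, relaxed molecules of the two sides at ωB97M-V/def2-TZVP//B3LYP-D3(BJ)/def2-SVP in the gas phase proved 7.8 kcal/mol too high.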